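Let us begin with what we can read off the board. We write the acetyl member as `C/[N+:6]([CH2-:3])=[CH:5]/[C:1](C)=[O:9].C[Se][CH:8]=[CH2:4]>>C[Se][C@@H:8]1[CH2:3][N:6](C)[C@H:5]([C:1](C)=[O:9])[CH2:4]1`. The dipole `[CH2-:3]/[N+:6](C)=[CH:5]\[C:1](C)=[O:9]` has a methyl group on N6, a bare methylene end at C3, and an acetyl group on C5. The alkene `[CH2:4]=[CH:8][Se]C` carries a methylseleno group on C8. In the methyl member the dipole is `[CH2-:3]/[N+:6](C)=[CH:5]\C`, with a methyl group on C5 where the acetyl group stood, and the alkene stays as drawn. Two bonds form: C5-C4 and C3-C8. They close a ring of five atoms that holds N6. The group we change stands on C5, an atom that gains a bond.

The forecaster expected the acetyl group to lower the empty orbital of the dipole and to favour the acetyl member in its interaction with the alkene. It reasoned that the same group would spread the negative charge on C5 into the carbonyl and leave a stabilized, less reactive dipole. The forecaster argued that this stabilization would have to be paid back when C5-C4 forms. It concluded that the stabilization should outweigh the orbital match and that the methyl member should have the lower barrier. The forecaster also guessed the size of the gap between the two barriers.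

For the energies, the level is ωB97M-V/def2-TZVP//B3LYP-D3(BJ)/def2-SVP in the gas phase, the energies are given in electronic energy and a barrier is counted from the separated molecules, unless something else is named. Each member's transition state is the exo one; the endo paths are not compared here. On the order of the two members, the blind forecast that the methyl member would have the lower barrier holds: the barrier in electronic energy above the separated molecules at ωB97M-V/def2-TZVP//B3LYP-D3(BJ)/def2-SVP in the gas phase for the methyl member, 0.6 kcal/mol, is lower than that for the acetyl member, 5.6 kcal/mol. In the calculation, the barrier in electronic energy above the separated molecules at ωB97M-V/def2-TZVP//B3LYP-D3(BJ)/def2-SVP in the gas phase of the methyl member lies 5.0 kcal/mol below that of the acetyl member. The blind forecast of 4.0 kcal/mol for the gap by which the methyl member would lie below the other, both barriers taken in electronic energy above the separated molecules at ωB97M-V/def2-TZVP//B3LYP-D3(BJ)/def2-SVP in the gas phase, came out 1.0 kcal/mol too small, which counts as a hit.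

Now we take the two transition states one bond at a time. Before we read them, by bond order is meant the Wiberg bond order in the IAO basis, by charge the IAO charge, at B3LYP-D3(BJ)/def2-SVP. The change sits on C5, and the bond to ask about now is C5-C4. C5-C4 at the transition state of the acetyl member, 2.48 Å, is longer than that bond at the transition state of the methyl member, 2.40 Å. At the methylene end of the dipole we turn to C3-C8. C3-C8 at the transition state of the acetyl member, 2.19 Å, is shorter than that bond at the transition state of the methyl member, 2.58 Å. Next we hold each member on its own. Within the acetyl member, C3-C8 at the transition state of the acetyl member, 2.19 Å, is shorter than C5-C4, 2.48 Å. Within the methyl member, C5-C4 at the transition state of the methyl member, 2.40 Å, is shorter than C3-C8, 2.58 Å, and C5-C4 and C3-C8 are about equally far along at the transition state of the methyl member. Where do these saddle points stand on the path? The transition state is early in both members.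

Now the charges on the reacting carbons, beginning at C5. The charge on C5 at the transition state of the methyl member, -0.11 e, is more positive than that at the transition state of the acetyl member, -0.17 e. At the methylene end, the charge on C3 at the transition state of the methyl member, -0.33 e, is more negative than that at the transition state of the acetyl member, -0.18 e. On the alkene side, the charge on C4 at the transition state of the acetyl member, -0.30 e, and that at the transition state of the methyl member, -0.32 e, are about the same. For C8 we write down a charge of -0.29 e on C8 at the transition state of the acetyl member, and beside it a charge of -0.31 e on C8 at the transition state of the methyl member.

Where does each step end? The reaction energy in electronic energy between the separate, relaxed molecules of the two sides at ωB97M-V/def2-TZVP//B3LYP-D3(BJ)/def2-SVP in the gas phase for the methyl member, -71.5 kcal/mol, is lower than that for the acetyl member, -55.1 kcal/mol. One pair of energies from the geometry's own method also goes on the board. The barrier in electronic energy above the separated molecules at B3LYP-D3(BJ)/def2-SVP in the gas phase for the acetyl member, 0.9 kcal/mol, is higher than that for the methyl member, -2.3 kcal/mol.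

Does the barrier go along with the C5-C4 distance at the transition state?

In this pair the lower barrier in electronic energy above the separated molecules at ωB97M-V/def2-TZVP//B3LYP-D3(BJ)/def2-SVP in the gas phase goes with the shorter C5-C4 distance at the transition state.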